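In the ring ketone `C[C:1]1=[CH:8]CCC1=O`, C1 carries a methyl group and stands next to the carbonyl carbon, while C8, the other carbon of the ring double bond, carries one hydrogen and stands next to a ring methylene group. The ring holds five carbon atoms: C1, C8, two methylene groups in a row, and the carbonyl carbon, which is bonded back to C1. The other molecule, `[CH:7]#[N+:5][O-:9]`, is a chain of three heavy atoms. Its carbon, C7, carries one hydrogen and is triple-bonded to N5, which has a formal positive charge; N5 is singly bonded to O9, which has a formal negative charge. The chain has no other substituent.

The reaction is `[CH:7]#[N+:5][O-:9].C[C:1]1=[CH:8]CCC1=O>>C[C@@:1]12C(=O)CC[C@@H:8]1[CH:7]=[N:5][O:9]2`. The two ends of the chain add across the ring double bond: C7-C8 forms, joining the chain's carbon to the ring carbon that bears hydrogen, and O9-C1 forms, joining the chain's oxygen to the ring carbon that bears the methyl group. In the same step, C7-N5 drops to a double bond and C8-C1 drops to a single bond.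

The product, `C[C@:1]12[O:9][N:5]=[CH:7][C@H:8]1CCC2=O`, consists of two five-membered rings that share C1 and C8. One is the original carbon ring, which keeps its carbonyl group and both methylene groups. The other is new and runs through C1, C8, C7, N5 and O9. C1 bears no hydrogen in the product: its four neighbours are the methyl group, O9, the carbonyl carbon and C8. The carbonyl group therefore stands next to the ring-fusion carbon that holds the oxygen. C8 keeps its hydrogen and is bonded to C1, C7 and the ring methylene group. C7 keeps its hydrogen as well, and the product carries no formal charges.

34 reactions that we have computed ourselves make up a card of this reaction's class: each, as drawn, a 1,3-dipolar cycloaddition of a nitrile oxide to an alkene, each with a path that joins its two ends; all of them pair a nitrile oxide with a cyclic enone, and have 10 to 12 non-hydrogen atoms in all. At ωB97M-V/def2-TZVP//B3LYP-D3(BJ)/def2-SVP in the gas phase, all energies are electronic; a barrier counts from the separated molecules. From 8.8 kcal/mol to 15.0 kcal/mol run the middle eight tenths of the card's barriers; the median of all is 12.2 kcal/mol. How far such an estimate carries, the members show: left out in turn and given the median of the others, they are missed by 2.3 kcal/mol on the mean; for 41% of them the estimate lies within two kcal/mol. For this reaction the estimate, the median of the other members, is 12.0 kcal/mol. Computed for this reaction itself, the barrier is 15.6 kcal/mol. That lies over the upper end of the span of the card's middle eight tenths. At 3.6 kcal/mol too low, the estimate's miss is larger than the card's mean error of 2.3 kcal/mol. At the saddle point, C7-C8 measures 2.11 Å to 2.26 Å in eight of ten of the card's reactions, 2.21 Å by the card's estimate and 2.14 Å in the calculation; O9-C1 measures 2.16 Å to 2.56 Å in eight of ten of the card's reactions, 2.30 Å by the card's estimate and 2.48 Å in the calculation. By how far its bonds have changed, this is an early transition state.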